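`C[N-:4][N+:5]#[C:8]C(F)(F)F.CS[C:3]#[C:9]C`

Two bonds have to be made here: C8-C9 forms and N4-C3 forms. No bond is cut outright. The partners are `C[N-:4][N+:5]#[C:8]C(F)(F)F` and the alkyne `CS[C:3]#[C:9]C`. In the first, N4 carries a methyl group and a negative formal charge, N5 a positive one, and C8 holds the trifluoromethyl group. In the second, C3 carries the methylthio group and C9 a methyl group. The product is `CS[c:3]1[n:4](C)[n:5][c:8](C(F)(F)F)[c:9]1C`, a five-membered ring in which the methylthio carbon is joined to the methylated nitrogen and the two carbon ends are joined to each other.

At the saddle point the reacting atoms N4, N5, C8, C9 and C3 form a ring of five atoms. That structure, and the minima on both sides of it, were optimised at B3LYP-D3(BJ)/def2-SVP in the gas phase; all other levels are single points on those geometries.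

As a synthetic chemist I want to know two things. How high is the barrier for bringing these two molecules through that ring? And how far does the answer depend on the level that is named beside it?

A word on conventions before any number: energies are given in electronic energy at B3LYP-D3(BJ)/def2-SVP in the gas phase, unless something else is named, and a barrier is counted from the separated molecules. For the climb itself, the calculation gives a barrier of 3.7 kcal/mol in electronic energy above the separated molecules at B3LYP-D3(BJ)/def2-SVP in the gas phase. Keeping the name of the method and exchanging the basis set, one obtains a barrier of 3.0 kcal/mol in electronic energy above the separated molecules at B3LYP-D3(BJ)/6-31G(d)//B3LYP-D3(BJ)/def2-SVP in the gas phase. The next level on the same structures yields a barrier of 4.0 kcal/mol in electronic energy above the separated molecules at PBE0-D3(BJ)/def2-SVP//B3LYP-D3(BJ)/def2-SVP in the gas phase. The remaining single points come out at a barrier of 11.4 kcal/mol in electronic energy above the separated molecules at M06-2X/def2-TZVP//B3LYP-D3(BJ)/def2-SVP in the gas phase.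

What does the ring closure release? At the geometry's own level the computed result is a -115.7 kcal/mol reaction energy in electronic energy between the separate, relaxed molecules of the two sides at B3LYP-D3(BJ)/def2-SVP in the gas phase. With the other basis set it is a -115.3 kcal/mol reaction energy in electronic energy between the separate, relaxed molecules of the two sides at B3LYP-D3(BJ)/6-31G(d)//B3LYP-D3(BJ)/def2-SVP in the gas phase. Then comes a -126.3 kcal/mol reaction energy in electronic energy between the separate, relaxed molecules of the two sides at PBE0-D3(BJ)/def2-SVP//B3LYP-D3(BJ)/def2-SVP in the gas phase. The fourth value is a -112.3 kcal/mol reaction energy in electronic energy between the separate, relaxed molecules of the two sides at M06-2X/def2-TZVP//B3LYP-D3(BJ)/def2-SVP in the gas phase.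

Now the barrier shifts against the geometry's own level, in the same order. In electronic energy in the gas phase, the change from B3LYP-D3(BJ)/def2-SVP to B3LYP-D3(BJ)/6-31G(d)//B3LYP-D3(BJ)/def2-SVP moves the barrier, counted from the separated molecules, by 0.7 kcal/mol, which counts as about the same. In electronic energy in the gas phase, the change from B3LYP-D3(BJ)/def2-SVP to PBE0-D3(BJ)/def2-SVP//B3LYP-D3(BJ)/def2-SVP moves the barrier, counted from the separated molecules, by 0.3 kcal/mol, which counts as about the same. In electronic energy in the gas phase, the change from B3LYP-D3(BJ)/def2-SVP to M06-2X/def2-TZVP//B3LYP-D3(BJ)/def2-SVP raises the barrier, counted from the separated molecules, by 7.7 kcal/mol.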